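`CS(=O)(=O)[C:7]([CH:4]=[CH2:9])=[CH2:1].O=C[CH:2]=[CH2:8]`

Six carbon atoms close into a ring at the saddle point, and every bond that changes lies in it: C1, C7, C4 and C9 come from the diene `[CH2:9]=[CH:4][C:7](=[CH2:1])S(C)(=O)=O`, C8 and C2 from the dienophile `[CH2:8]=[CH:2]C=O`. What can be read off the drawn structures? C9-C8 forms and C1-C2 forms. C4-C7 rises to a double bond. C9-C4 drops to a single bond, C7-C1 drops to a single bond, and C8-C2 drops to a single bond. The methylsulfonyl group stays on C7 and the aldehyde group stays on C2, and the product is the cyclohexene `CS(=O)(=O)C1=CCC[C@@H](C=O)C1`. The diene is s-cis at the saddle point, and the approach is exo.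

A sceptic asks at once what a barrier for this step means. A barrier is a number at some level, counted from some starting point, so both have to be known. Here barriers are counted from the separated molecules; unless something else is named they are given in electronic energy, in the gas phase, at B3LYP-D3(BJ)/def2-SVP. The saddle point and the minima on both sides were optimised at that level, and every other level is a single point on those structures.

How high is the climb at the level that found the structures? The answer is a 7.7 kcal/mol barrier in electronic energy above the separated molecules at B3LYP-D3(BJ)/def2-SVP in the gas phase. What does the same saddle point cost at each of the other levels? Without the dispersion term the single points yield a 16.1 kcal/mol barrier in electronic energy above the separated molecules at B3LYP/def2-SVP//B3LYP-D3(BJ)/def2-SVP in the gas phase. Next in the list stands a 10.4 kcal/mol barrier in electronic energy above the separated molecules at M06-2X/6-31G(d)//B3LYP-D3(BJ)/def2-SVP in the gas phase. Two basis sets remain for one further functional. With one of them the calculation finds a 13.9 kcal/mol barrier in electronic energy above the separated molecules at ωB97X-D/6-311+G(d,p)//B3LYP-D3(BJ)/def2-SVP in the gas phase. With the other it comes to a 15.0 kcal/mol barrier in electronic energy above the separated molecules at ωB97X-D/def2-TZVP//B3LYP-D3(BJ)/def2-SVP in the gas phase.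

And the energy of reaction? At the geometry's own level the product side stands at a -49.7 kcal/mol reaction energy in electronic energy between the separate, relaxed molecules of the two sides at B3LYP-D3(BJ)/def2-SVP in the gas phase. The remaining single points begin with a -42.0 kcal/mol reaction energy in electronic energy between the separate, relaxed molecules of the two sides at B3LYP/def2-SVP//B3LYP-D3(BJ)/def2-SVP in the gas phase. Then comes a -55.2 kcal/mol reaction energy in electronic energy between the separate, relaxed molecules of the two sides at M06-2X/6-31G(d)//B3LYP-D3(BJ)/def2-SVP in the gas phase. The last pair consists of a -51.9 kcal/mol reaction energy in electronic energy between the separate, relaxed molecules of the two sides at ωB97X-D/6-311+G(d,p)//B3LYP-D3(BJ)/def2-SVP in the gas phase and a -50.2 kcal/mol reaction energy in electronic energy between the separate, relaxed molecules of the two sides at ωB97X-D/def2-TZVP//B3LYP-D3(BJ)/def2-SVP in the gas phase.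

How far does each barrier stand from the one at the geometry's own level? In the same order of levels, going from B3LYP-D3(BJ)/def2-SVP to B3LYP/def2-SVP//B3LYP-D3(BJ)/def2-SVP, in electronic energy in the gas phase, raises the barrier, counted from the separated molecules, by 8.4 kcal/mol. Going from B3LYP-D3(BJ)/def2-SVP to M06-2X/6-31G(d)//B3LYP-D3(BJ)/def2-SVP, in electronic energy in the gas phase, raises the barrier, counted from the separated molecules, by 2.7 kcal/mol. Going from B3LYP-D3(BJ)/def2-SVP to ωB97X-D/6-311+G(d,p)//B3LYP-D3(BJ)/def2-SVP, in electronic energy in the gas phase, raises the barrier, counted from the separated molecules, by 6.2 kcal/mol. Going from B3LYP-D3(BJ)/def2-SVP to ωB97X-D/def2-TZVP//B3LYP-D3(BJ)/def2-SVP, in electronic energy in the gas phase, raises the barrier, counted from the separated molecules, by 7.3 kcal/mol.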